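`CC(C)O[C@@H:7]1[C:5](C)=[CH:8][S:6]1>>CC(C)O/[CH:7]=[C:5](\C)[CH:8]=[S:6]`

`C[C:5]1=[CH:8][S:6][C@H:7]1OC(F)(F)F>>C/[C:5]([CH:8]=[S:6])=[CH:7]\OC(F)(F)F`

The pair shown is made of two reactions of a single class: each time, from left to right as drawn, a four-electron ring opening of a 2H-thiete.

The isopropoxy member and the trifluoromethoxy member start from the same skeleton: a four-membered ring of one sulfur and three carbons, with a ring double bond and a methyl group on one of the alkene carbons. By label, the ring runs S6, C7, C5, C8, with C8 bonded back to S6; the methyl group stands on C5, and C8-C5 is the double bond. On the right-hand side of each reaction, that ring is gone and I am looking at an open chain with sulfur at one end and the oxygen-bearing carbon at the other. S6-C7 breaks. S6-C8 rises to a double bond, C5-C7 rises to a double bond, and C8-C5 drops to a single bond. The one group that differs between the two members is the group on C7: an isopropoxy group in the isopropoxy member, a trifluoromethoxy group in the trifluoromethoxy member. Bound through its oxygen, it stands directly on an atom whose bonds change, on both sides of the arrow: on the left on the ring carbon bonded to S6 and C5, on the right on the C7 end of the C5-C7 double bond.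

The same structures, optimised at B3LYP-D3(BJ)/def2-SVP, are used for both kinds of energy, and the harmonic frequencies come from that level; both reaction energies are defined alike: the difference between the reactant and the product, each at its lowest located minimum, with the left-hand side subtracted; only the kind of energy changes; level and medium stay B3LYP-D3(BJ)/def2-SVP and the gas phase; a difference of 1.0 kcal/mol or less is too close to call; above that, the lower reaction energy is the more negative or less positive one; a molecule's zero-point-corrected energy takes in, beside the electronic energy, the energy that its harmonic vibrations keep at absolute zero.

The reaction energies in electronic energy are -15.8 kcal/mol (the isopropoxy member) and -11.9 kcal/mol (the trifluoromethoxy member); the difference comes to 3.9 kcal/mol, and the lower value belongs to the isopropoxy member.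

The isopropoxy member has a reaction energy of -15.7 kcal/mol in the zero-point-corrected energy, the trifluoromethoxy member one of -12.0 kcal/mol; the difference comes to 3.7 kcal/mol, and the lower value belongs to the isopropoxy member.

The difference, the trifluoromethoxy member's reaction energy less the isopropoxy member's, is what a formal exchange would cost or give: the trifluoromethoxy member's reaction forwards together with the isopropoxy member's backwards.

The step from electronic energy to the zero-point-corrected energy changes the reaction energy of the isopropoxy member by +0.1 kcal/mol and that of the trifluoromethoxy member by -0.1 kcal/mol; that takes the difference from +3.9 kcal/mol to +3.7 kcal/mol: a change of 0.2 kcal/mol.

From 82 reactions of this class 87 pairs were formed and counted: by size, reaction energies shift by 0.1 kcal/mol in the median and differences change by 0.1 kcal/mol; eight in ten differences change by no more than 0.3 kcal/mol; 64 pairs can be ranked in electronic energy, and in the zero-point-corrected energy the ranking is unchanged in 64, reversed in none and lost, as too close, in none; this pair was itself counted for the class.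

On a further pair from this class, the difference in electronic energy serves as the estimate in the zero-point-corrected energy, to within 0.3 kcal/mol eight times out of ten; the lower member stays the lower in 64 of 64 pairs that can be ranked; here the difference is no steadier than a single reaction energy, whose median shift is 0.1 kcal/mol against 0.1 kcal/mol; agreement between the two settings is counted; the accuracy of the harmonic treatment is a separate matter.

Carried over unchanged, this pair's difference would be off by 0.2 kcal/mol, within the 0.3 kcal/mol allowed; and the isopropoxy member keeps the lower reaction energy from electronic energy to the zero-point-corrected energy.

How often such an estimate holds was counted on some computed cases of the class; for further cases it may hold less often.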